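As drawn, the two reactions are `C[N+:8](=[CH2:3])[CH2-:1].C1CC1[C:9]#[CH:4]>>C[N:8]1[CH2:3][CH:4]=[C:9](C2CC2)[CH2:1]1` and `C/[N+:8]([CH2-:1])=[CH:3]/C.C1CC1[C:9]#[CH:4]>>C[N:8]1[CH2:1][C:9](C2CC2)=[CH:4][C@H:3]1C`. In both, the alkyne `[CH:4]#[C:9]C1CC1` carries a cyclopropyl group on C9 and a hydrogen on C4, while N8 carries a methyl group and links C1 to C3. C1 is a methylene end in both reactions. The one change stands on C3: the hydrogen member has two hydrogens there, and the methyl member has one hydrogen and a methyl group. Two bonds form, C3-C4 and C1-C9, and they close a five-membered ring around N8. The varied group sits directly on an atom that gains a bond.

From the structures one would expect two opposing influences of the methyl group. The forecaster reasoned that the methyl group should give only a small electronic benefit with this alkyne. It argued that C3 would have to bend out of its planar arrangement and would have to carry the extra group along as it approached C4. It thought that the methyl group should also settle the starting molecule slightly and so add to a barrier counted from the separated molecules. The forecaster concluded that the hydrogen member would have the lower barrier, and it guessed a size for the gap.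

Energies are given in electronic energy at ωB97M-V/def2-TZVP//B3LYP-D3(BJ)/def2-SVP in the gas phase and a barrier is counted from the separated molecules, unless something else is named. The direction of the effect: the blind forecast that the hydrogen member would have the lower barrier holds: the barrier in electronic energy above the separated molecules at ωB97M-V/def2-TZVP//B3LYP-D3(BJ)/def2-SVP in the gas phase for the methyl member, 2.9 kcal/mol, is higher than that for the hydrogen member, 1.0 kcal/mol. The blind forecast of 1.5 kcal/mol for the gap by which the hydrogen member would lie below the other, both barriers taken in electronic energy above the separated molecules at ωB97M-V/def2-TZVP//B3LYP-D3(BJ)/def2-SVP in the gas phase, came out 0.4 kcal/mol too small, which counts as a hit. In the calculation, the barrier in electronic energy above the separated molecules at ωB97M-V/def2-TZVP//B3LYP-D3(BJ)/def2-SVP in the gas phase of the methyl member lies 1.9 kcal/mol above that of the hydrogen member.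

Now the two saddle points. By bond order is meant the Wiberg bond order in the IAO basis, by charge the IAO charge, at B3LYP-D3(BJ)/def2-SVP. The natural bond to ask about is the one at the varied carbon: C3-C4 at the transition state of the methyl member, 2.47 Å, is shorter than that bond at the transition state of the hydrogen member, 2.52 Å. Across the ring, C1-C9 at the transition state of the methyl member, 2.49 Å, is shorter than that bond at the transition state of the hydrogen member, 2.53 Å. Within each member, the two forming bonds can be set against each other: C3-C4 and C1-C9 are about equally far along at the transition state of the hydrogen member, and at the transition state of the methyl member, C3-C4 and C1-C9 are about equally far along. As for the position along the path, the transition state is early in both members.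

On the varied carbon itself, the charge on C3 at the transition state of the methyl member, -0.12 e, is more positive than that at the transition state of the hydrogen member, -0.31 e. At the remaining reacting carbons, the two members are about the same in the charge on C1, the charge on C4 and the charge on C9, all at the transition state. At the end of the step, the reaction energy in electronic energy between the separate, relaxed molecules of the two sides at ωB97M-V/def2-TZVP//B3LYP-D3(BJ)/def2-SVP in the gas phase for the hydrogen member, -86.5 kcal/mol, is lower than that for the methyl member, -84.7 kcal/mol. A second reading of the pair comes from the geometry level: the barrier in electronic energy above the separated molecules at B3LYP-D3(BJ)/def2-SVP in the gas phase for the methyl member, 0.5 kcal/mol, is higher than that for the hydrogen member, -1.3 kcal/mol.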